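The trimethylsilyl member: `C[Si](C)(C)[C:5](=[CH2:6])[CH2:2][S@:1](C)=[O:3]>>C[Si](C)(C)[C:5]([CH2:6][O:3][S:1]C)=[CH2:2]`. The formyl member: `C[S@:1]([CH2:2][C:5](C=O)=[CH2:6])=[O:3]>>C[S:1][O:3][CH2:6][C:5](C=O)=[CH2:2]`. One class holds both reactions shown: taken from left to right as drawn, either one is a [2,3]-sigmatropic rearrangement of an allylic sulfoxide or selenoxide (the Mislow-Evans type).

One group differs between the two: on C5 the trimethylsilyl member carries trimethylsilyl, bound through silicon, and the formyl member carries formyl, bound through its carbonyl carbon. Left-hand side, in both: S1 carries a methyl group and O3, drawn with a sulfur-oxygen double bond, and is joined to C2; C2 is a methylene on C5, and C5 is double-bonded to the terminal methylene C6. Right-hand side, in both: the terminal methylene is now C2, double-bonded to C5, and C6 is a methylene joined to O3, which is joined to S1, and S1 ends the chain with its methyl group. New on the right: the bond C6-O3. Gone from the left: the bond C2-S1. Drawn bond orders change as well: C5-C2 rises to a double bond, C6-C5 drops to a single bond, and S1-O3 drops to a single bond. The varied group sits on C5 on both sides: on an atom whose bonds change, one bond from C2 and from C6. On the left-hand side S1 is two bonds from C5 and O3 three; on the right-hand side O3 is two bonds from C5 and S1 three.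

Which member has the lower, that is the more negative, reaction energy is said only for differences above 1.0 kcal/mol; the four numbers rest on the structures optimised at B3LYP-D3(BJ)/def2-SVP; either member's reaction energy is a difference between the reactant and the product, each at its lowest located minimum: right-hand side less left-hand side; only the level changes; the reaction energies stay electronic and in the gas phase. The reaction energies at M06-2X/def2-TZVP are 0.0 kcal/mol (the trimethylsilyl member) and 1.6 kcal/mol (the formyl member): the trimethylsilyl member is lower in reaction energy by 1.6 kcal/mol. The trimethylsilyl member's reaction energy at ωB97M-V/def2-TZVP amounts to 2.1 kcal/mol, the formyl member's to 3.5 kcal/mol, so that the trimethylsilyl member lies 1.4 kcal/mol lower. The difference, the formyl member's reaction energy less the trimethylsilyl member's, is itself a reaction energy: that of a formal exchange, the formyl member's reaction run forwards and the trimethylsilyl member's run backwards. Between M06-2X/def2-TZVP and ωB97M-V/def2-TZVP the shifts in reaction energy are +2.1 kcal/mol for the trimethylsilyl member, +1.9 kcal/mol for the formyl member; the difference was +1.6 kcal/mol and becomes +1.4 kcal/mol: a change of 0.2 kcal/mol. The count for this class covers 155 pairs built from 130 reactions: the median sizes are 1.7 kcal/mol for the shift of a reaction energy and 0.3 kcal/mol for the change of a difference; in eight pairs out of ten the change stays at 0.5 kcal/mol or less; 96 pairs can be ranked at M06-2X/def2-TZVP, and at ωB97M-V/def2-TZVP the ranking is unchanged in 83, reversed in none and lost, as too close, in 13; this pair was itself counted for the class. On a further pair from this class, no correction is applied: the difference at M06-2X/def2-TZVP is taken over at ωB97M-V/def2-TZVP, and eight times out of ten that misses by 0.5 kcal/mol or less; the ranking is kept in 83 of 96 ranked pairs; a difference changes by 0.3 kcal/mol in the median, a reaction energy on its own shifts by 1.7 kcal/mol: at least twice as much; the accuracy of either level is not what these counts test. The rule, applied to this pair, misses by 0.2 kcal/mol, within the 0.5 kcal/mol allowed; the ranking is the same both times: the trimethylsilyl member lies lower at M06-2X/def2-TZVP and at ωB97M-V/def2-TZVP.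

How often such an estimate holds was counted on some computed cases of the class; for further cases it may hold less often.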